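The reactant `[CH:5]#[C:6][CH2:7][NH:8][CH:3]=[O:2]` carries a formyl group on N8: O2 is doubly bonded to C3, and C3 bears one hydrogen and the nitrogen. N8 holds one hydrogen of its own and is joined to the methylene carbon C7. C7 leads on to C6, which is triply bonded to the terminal carbon C5. The atoms O2, C3, N8, C7, C6 and C5 thus make a chain of six, with the oxygen at one end and the alkyne terminus at the other. In the product `[H]/[N:8]=[CH:3]/[O:2][CH:5]=[C:6]=[CH2:7]` the two ends are joined. O2-C5 forms and N8-C7 breaks. C6-C5 drops to a double bond, and C7-C6 rises to a double bond, so an allene results. C3-N8 rises to a double bond, and O2-C3 drops to a single bond. At the transition state the reacting atoms form a ring of six atoms.

From these structures the forecaster expected a single pass through the ring with no intermediate. The forecaster reasoned that the delocalization of the nitrogen lone pair into the carbonyl group would have to be given up. It reasoned that the imidate and the allene of the product should be less stabilized than the amide and the terminal alkyne, so that the step would run uphill. The forecaster concluded that the transition state should therefore lie toward the product side. The forecaster reasoned that the oxygen would be a weak nucleophile and the alkyne terminus only moderately electrophilic, so that the cleavage at nitrogen was expected to run ahead of the closure at oxygen. The forecaster argued that these costs and the bending of the linear alkyne into a ring should make the barrier high.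

The path can now be followed from the reactant end. For the quantities used, charges are IAO charges and bond orders are Wiberg bond orders in the IAO basis. For the energies, what follows is electronic energy at B3LYP-D3(BJ)/def2-SVP in the gas phase wherever nothing else is named, with each barrier counted from the minimum at the reactant end of the path. The place to look on the way up is the pair of bonds that form and break: 27% into the stretch of the path in which the bonds change, the electronic energy at B3LYP-D3(BJ)/def2-SVP in the gas phase stands at 37.3 kcal/mol above the minimum at the reactant end of the path; O2-C5 is 1.80 Å long (bond order 0.38), N8-C7 is 1.49 Å long (0.92). On the number of stages, the blind forecast that the path would run in one stage holds: the path runs in one stage. On the sequence, the forecast that N8-C7 would change before O2-C5 along the path does not hold: along the path N8-C7 lags behind O2-C5. Where does the top of the path lie? In the calculation, the transition state comes at 62% of the stretch of the path in which the bonds change. On its position, the blind forecast that the transition state would be late holds: judged by how far the bond changes have come, the transition state is late. The same two bonds are worth a second look beyond the top, where 76% into the stretch of the path in which the bonds change, the electronic energy at B3LYP-D3(BJ)/def2-SVP in the gas phase stands at 44.5 kcal/mol above the minimum at the reactant end of the path; O2-C5 is 1.45 Å long (bond order 0.88), N8-C7 is 2.05 Å long (0.28). How high is the climb? The calculation gives a 47.3 kcal/mol barrier in electronic energy above the minimum at the reactant end of the path at B3LYP-D3(BJ)/def2-SVP in the gas phase. On the same geometries the calculation gives a 49.8 kcal/mol barrier in electronic energy above the minimum at the reactant end of the path at ωB97M-V/def2-TZVP//B3LYP-D3(BJ)/def2-SVP in the gas phase. On the height, the blind forecast of 38.0 kcal/mol for the barrier in electronic energy above the minimum at the reactant end of the path at B3LYP-D3(BJ)/def2-SVP in the gas phase came out 9.3 kcal/mol too low.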